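In the step `C[C:1](N)([O:5]O)[CH:9](N)[OH:4]>>C[C:1](N)([OH:4])[CH:9](N)[O:5]O`, the reacting carbon C1 carries a methyl group, an amino group and a hydroperoxy group, attached through O5, while its bonded neighbour C9 carries an amino group, one hydrogen and a hydroxyl group, attached through O4. Two carbon-oxygen bonds form and two carbon-oxygen bonds break: this step and the other members of its class, steps that start from one molecule, taken from two public data sets and computed anew, share this pattern of bonds. The sorting looks at the changing bonds and at which of them share an atom, at nothing beyond in the molecule; the members hold up to 9 non-hydrogen atoms. The reactant is one neutral open-chain molecule of eight non-hydrogen atoms, with three carbons in its chain. Both reacting carbons hold one nitrogen and one oxygen, and each of the four changing bonds ends on one of them. C1 has four non-hydrogen neighbours; C9 has three and one hydrogen. O5 is bonded to an outer oxygen that holds the hydroperoxy hydrogen, and O4 holds one hydrogen of its own. Within the same step, C1-O5 breaks and C9-O4 breaks, while C1-O4 forms and C9-O5 forms. At the saddle point, C1, O5, C9 and O4 make up a ring of four atoms. The product, `C[C:1](N)([OH:4])[CH:9](N)[O:5]O`, has a hydroxyl group on C1 through O4 and a hydroperoxy group on C9 through O5. The geometries come from B3LYP-D3(BJ)/def2-SVP; the barriers, electronic energies in the gas phase, count from the minimum at the reactant end of the path. Between B3LYP/def2-SVP and B3LYP-D3(BJ)/def2-SVP this step's barrier moves by -0.6 kcal/mol: from 62.9 kcal/mol to 62.3 kcal/mol. Of its class 127 steps are computed alike: for them that move has a median of -0.3 kcal/mol, and eight of ten lie between -0.6 kcal/mol and 0.0 kcal/mol: this step lies at the lower edge of that span. In the median the class hardly moves, by -0.3 kcal/mol: what matters is the allowance; for a next step of this class computed alike, add the class's median to its barrier at B3LYP/def2-SVP and allow 0.3 kcal/mol either way for the barrier at B3LYP-D3(BJ)/def2-SVP: eight of ten or more of the counted steps lay inside. This step's own barriers, 62.9 kcal/mol at B3LYP/def2-SVP and 62.3 kcal/mol at B3LYP-D3(BJ)/def2-SVP, differ by 0.6 kcal/mol; once the median is added the distance is 0.3 kcal/mol (the sum: 62.6 kcal/mol): within the allowance. This step belongs to the 127 steps counted.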